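`C[N@H+:7](C1CCC1)[BH3-:6].[CH2:1]=[O:5]`

Start with the amine borane as drawn. N7 carries a methyl group, a cyclobutyl group, the hydrogen H7 and the boron B6, and B6 carries H6 and two further hydrogens. N7 bears a formal plus charge and B6 a formal minus charge. The partner is formaldehyde, with C1 double-bonded to O5. Written out with labels on the reacting atoms, the step is `C[N@H+:7](C1CCC1)[BH3-:6].[CH2:1]=[O:5]>>C[N:7](C1CCC1)[BH2:6].[CH3:1][OH:5]`.

As drawn, from left to right, this step is a transfer of two hydrogens from an amine borane to a carbonyl group.

Which bonds change? The bonds H7-O5 and H6-C1 form, H7-N7 and B6-H6 break, and C1-O5 drops to a single bond.

How high should the barrier be? The forecaster reasoned that the hydrogen on boron was hydridic and that the hydrogen on nitrogen was acidic. It reasoned that formaldehyde was the most electrophilic aldehyde, so hydride attack at C1 should be easy. The forecaster reasoned that the methyl and cyclobutyl groups would help the nitrogen lone pair stabilize the product and lower the barrier somewhat. It argued that a concerted motion of both hydrogens would keep the barrier in check.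

What should the whole step release? The forecaster reasoned that forming methanol from formaldehyde would be strongly exothermic. It expected the dehydrogenation of the amine borane to cost relatively little, so the step should run clearly downhill.

For the energies that come next, unless the sentence names something else, read every energy as electronic energy at ωB97M-V/def2-TZVP on geometries from B3LYP-D3(BJ)/def2-SVP in the gas phase and every barrier as measured from the separated molecules.

How high is the saddle point? The calculation finds a barrier that comes to 3.2 kcal/mol above the separated molecules, in electronic energy at ωB97M-V/def2-TZVP//B3LYP-D3(BJ)/def2-SVP in the gas phase. The blind forecast of 22.0 kcal/mol for the barrier in electronic energy above the separated molecules at ωB97M-V/def2-TZVP//B3LYP-D3(BJ)/def2-SVP in the gas phase proved 18.8 kcal/mol too high.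

What do the other kinds of energy make of this saddle point? Zero-point energy comes in with a barrier that comes to 3.5 kcal/mol above the separated molecules, in electronic energy with zero-point energy at ωB97M-V/def2-TZVP//B3LYP-D3(BJ)/def2-SVP in the gas phase. At B3LYP-D3(BJ)/def2-SVP in the gas phase, electronic energy with zero-point energy in place of electronic energy moves the barrier, counted from the separated molecules, by 0.3 kcal/mol: the two values count as about the same.

The enthalpy of activation is the heat content of the saddle point minus that of the separated molecules, with zero-point and thermal energy of motion included. This quantity gives a barrier that comes to 2.5 kcal/mol above the separated molecules, in enthalpy at ωB97M-V/def2-TZVP//B3LYP-D3(BJ)/def2-SVP in the gas phase. At B3LYP-D3(BJ)/def2-SVP in the gas phase, enthalpy in place of electronic energy moves the barrier, counted from the separated molecules, by 0.7 kcal/mol: the two values count as about the same.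

Free energy is the next kind, and the step then shows a barrier that comes to 14.4 kcal/mol above the separated molecules, in free energy (harmonic, 1 atm) at ωB97M-V/def2-TZVP//B3LYP-D3(BJ)/def2-SVP in the gas phase. At B3LYP-D3(BJ)/def2-SVP in the gas phase, free energy (harmonic, 1 atm) in place of electronic energy raises the barrier, counted from the separated molecules, by 11.2 kcal/mol. The low modes get their own treatment in a barrier that comes to 14.8 kcal/mol above the separated molecules, in free energy (low modes after Grimme, 1 atm) at ωB97M-V/def2-TZVP//B3LYP-D3(BJ)/def2-SVP in the gas phase. The change of standard state comes with a barrier that comes to 12.5 kcal/mol above the separated molecules, in free energy (harmonic, 1 M) at ωB97M-V/def2-TZVP//B3LYP-D3(BJ)/def2-SVP in the gas phase. Its counterpart for the treated low modes is a barrier that comes to 12.9 kcal/mol above the separated molecules, in free energy (low modes after Grimme, 1 M) at ωB97M-V/def2-TZVP//B3LYP-D3(BJ)/def2-SVP in the gas phase.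

Where does the step lead? The path ends with a -19.4 kcal/mol reaction energy between the minima at the two ends of the path, in electronic energy at ωB97M-V/def2-TZVP//B3LYP-D3(BJ)/def2-SVP in the gas phase. The same path carries a -19.2 kcal/mol reaction energy between the minima at the two ends of the path, in electronic energy at B3LYP-D3(BJ)/def2-SVP in the gas phase. The step also has a -23.6 kcal/mol reaction energy between the separate, relaxed molecules of the two sides, in electronic energy at ωB97M-V/def2-TZVP//B3LYP-D3(BJ)/def2-SVP in the gas phase. The blind forecast of -21.0 kcal/mol for the reaction energy in electronic energy between the separate, relaxed molecules of the two sides at ωB97M-V/def2-TZVP//B3LYP-D3(BJ)/def2-SVP in the gas phase proved 2.6 kcal/mol too high.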